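Question: for the addition of `C=[N+]([O-])C1CC1` to `C#CC`, how does the computed barrier depend on the level at which the energy of one set of optimised structures is evaluated?

Answer. Read the drawn structures to begin with. In `C1CC1[N+:1](=[CH2:8])[O-:5]` the positively charged nitrogen N1 carries three things: a cyclopropyl ring, the negatively charged oxygen O5, and a double bond to the unsubstituted methylene carbon C8. In `C[C:6]#[CH:2]` the triple bond joins C6, which bears a methyl group, to C2, which bears only a hydrogen. The product `C[C:6]1=[CH:2][O:5][N:1](C2CC2)[CH2:8]1` is a ring of five atoms in which N1 keeps its cyclopropyl group and C6 keeps its methyl group.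

Two bonds form. C8-C6 is a new bond between the methylene carbon and the methyl-bearing alkyne carbon. O5-C2 is a new bond between the oxygen and the terminal alkyne carbon. The bond C8-N1 drops to a single bond, and the triple bond C6-C2 is drawn as a double bond in the product. At the saddle point the reacting atoms form a ring of five atoms: C8, N1, O5, C2 and C6.

The saddle point and the minima on both sides were optimised at B3LYP-D3(BJ)/def2-SVP in the gas phase; every other level is a single point on those structures. How high is the barrier at the level of the geometries, and what does each of the other levels give? On conventions, what follows is electronic energy at B3LYP-D3(BJ)/def2-SVP in the gas phase wherever nothing else is named, with each barrier counted from the separated molecules.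

At the level of the geometries the step has a barrier of 12.1 kcal/mol in electronic energy above the separated molecules at B3LYP-D3(BJ)/def2-SVP in the gas phase. The energy of the whole step comes out as a reaction energy of -47.7 kcal/mol in electronic energy between the separate, relaxed molecules of the two sides at B3LYP-D3(BJ)/def2-SVP in the gas phase.

Now the single points, one level after another. The next level yields a barrier of 16.6 kcal/mol in electronic energy above the separated molecules at M06-2X/6-311+G(d,p)//B3LYP-D3(BJ)/def2-SVP in the gas phase. Against the starting value, in electronic energy in the gas phase, the change from B3LYP-D3(BJ)/def2-SVP to M06-2X/6-311+G(d,p)//B3LYP-D3(BJ)/def2-SVP raises the barrier, counted from the separated molecules, by 4.6 kcal/mol. Its companion number is a reaction energy of -46.7 kcal/mol in electronic energy between the separate, relaxed molecules of the two sides at M06-2X/6-311+G(d,p)//B3LYP-D3(BJ)/def2-SVP in the gas phase.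

The third level returns a barrier of 14.1 kcal/mol in electronic energy above the separated molecules at PBE0-D3(BJ)/def2-TZVP//B3LYP-D3(BJ)/def2-SVP in the gas phase, alongside a reaction energy of -50.3 kcal/mol in electronic energy between the separate, relaxed molecules of the two sides at PBE0-D3(BJ)/def2-TZVP//B3LYP-D3(BJ)/def2-SVP in the gas phase. Here, in electronic energy in the gas phase, the change from B3LYP-D3(BJ)/def2-SVP to PBE0-D3(BJ)/def2-TZVP//B3LYP-D3(BJ)/def2-SVP raises the barrier, counted from the separated molecules, by 2.0 kcal/mol.

For the fourth level the result is a barrier of 14.4 kcal/mol in electronic energy above the separated molecules at ωB97X-D/def2-SVP//B3LYP-D3(BJ)/def2-SVP in the gas phase, alongside a reaction energy of -53.0 kcal/mol in electronic energy between the separate, relaxed molecules of the two sides at ωB97X-D/def2-SVP//B3LYP-D3(BJ)/def2-SVP in the gas phase. For this comparison, in electronic energy in the gas phase, the change from B3LYP-D3(BJ)/def2-SVP to ωB97X-D/def2-SVP//B3LYP-D3(BJ)/def2-SVP raises the barrier, counted from the separated molecules, by 2.4 kcal/mol.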